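What changes, bond by bond, in `COC(=O)[CH:4]=[N+:2]=[N-:9].CC[C:8](C)=[CH2:7]>>CC[C@@:8]1(C)[C@H:4](C(=O)OC)[N:2]=[N:9][CH2:7]1`, and what barrier belongs to that step?

C4-C8 and N9-C7 are the two bonds to be made, while C4-N2 and C8-C7 each drop to a single bond. The step drawn here, read from left to right, is a 1,3-dipolar cycloaddition of a diazo compound to an alkene.

Take the left-hand molecule. It is methyl diazoacetate, `COC(=O)[CH:4]=[N+:2]=[N-:9]`: a chain of C4, N2 and N9, drawn with one double bond from C4 to N2 and another from N2 to N9. N2 carries the formal positive charge and N9 the formal negative charge, so the molecule as a whole is neutral. C4 holds one hydrogen and the ester group, whose carbonyl carbon is attached directly to it and whose other oxygen bears a methyl group. N2 and N9 carry no further atoms, and N9 is the end of the chain.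

The partner, `[CH2:7]=[C:8](C)CC`, has its carbon-carbon double bond between C7 and C8. C7 is a methylene end with two hydrogens. C8 has no hydrogen: it bears a methyl group and an ethyl group.

Now pair the ends. The chain offers C4 and N9, and the alkene offers C8 and C7. C4 meets the substituted carbon C8, and N9 meets the methylene end C7.

What is new in the product is a five-membered ring of three carbons and two nitrogens, with a double bond between the two nitrogens and no formal charge. C4 now bears its hydrogen and ester group beside N2 and C8, C8 bears its methyl and ethyl groups beside C4 and C7, and both carbons are drawn as stereocentres.

The geometries come from B3LYP-D3(BJ)/def2-SVP; the barriers, electronic energies in the gas phase, count from the separated molecules. This step's barrier is 23.6 kcal/mol at M06-2X/def2-TZVP and 21.7 kcal/mol at ωB97M-V/def2-TZVP: it moves by -1.9 kcal/mol. That move has a median of -1.5 kcal/mol in its class (633 steps computed alike) and runs from -2.0 kcal/mol to -0.9 kcal/mol in eight of ten: this step lies inside that span. For a next step of this class computed alike: add the class's median to the barrier at M06-2X/def2-TZVP and allow for 0.6 kcal/mol: so near the sum came to the barrier at ωB97M-V/def2-TZVP in eight of ten or more of these steps. Held against this step: the sum, 22.1 kcal/mol, lies 0.4 kcal/mol from the barrier at ωB97M-V/def2-TZVP, 21.7 kcal/mol: inside the allowance.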